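`C[C@:5]1(C2CCC2)[CH:8]=[CH:6][CH2:2][S:3]1(=O)=O`

The bonds to look at are C5-S3 and C2-S3 in `C[C@:5]1(C2CCC2)[CH:8]=[CH:6][CH2:2][S:3]1(=O)=O>>C/[C:5](C1CCC1)=[CH:8]\[CH:6]=[CH2:2].O=[S:3]=O`. As drawn, from left to right, this step is a cheletropic loss of sulfur dioxide from a 3-sulfolene to a diene. The starting material is a single molecule, a five-membered ring of four carbons and one sulfur. S3 carries two oxygens, each drawn with a double bond, and links C5 to C2. C5 carries a methyl group and a cyclobutyl group, has no hydrogen, and is drawn with a defined configuration. C2 is a methylene carbon with two hydrogens. C8 and C6 each carry one hydrogen and share the one double bond of the ring. On the product side stand two separate molecules. One is sulfur dioxide, S3 with its two oxygens and no carbon attached. The other is an open-chain diene whose four-carbon backbone runs C5, C8, C6, C2. C5-S3 and C2-S3 are gone. C5-C8 rises to a double bond, C6-C2 rises to a double bond, and C8-C6 drops to a single bond. C5 is now a double-bond carbon and no longer a stereocentre, and C2 is the methylene end of the diene. A reaction energy is the difference between the separate, relaxed molecules of the two sides; one set of geometries, optimised at B3LYP-D3(BJ)/def2-SVP, serves both levels; the comparison is of electronic energies in the gas phase. At B3LYP/def2-SVP this step's reaction energy is -0.7 kcal/mol; at B3LYP-D3(BJ)/def2-SVP it is 10.4 kcal/mol; the shift is +11.1 kcal/mol; the reaction energy's sign turns between the two levels. Over 493 counted steps of this class, the same change of level shifts the reaction energy by +7.6 kcal/mol in the median, by +6.3 kcal/mol to +10.1 kcal/mol in eight of ten; among those counted, this step lies over that span. With a further step of this class in hand, add 7.6 kcal/mol to the value at B3LYP/def2-SVP, and the result estimates that step's reaction energy at B3LYP-D3(BJ)/def2-SVP, allowing 2.5 kcal/mol, that span's farthest reach from its median; the margin tells how well the one level can stand in for the other in this class, not how accurate either is. On this step: -0.7 kcal/mol plus 7.6 kcal/mol gives 6.9 kcal/mol, against 10.4 kcal/mol at B3LYP-D3(BJ)/def2-SVP, a gap of 3.5 kcal/mol, outside the margin. With the geometries unchanged, a better level, ωB97M-V/def2-TZVP, gives this step a reaction energy of +18.0 kcal/mol.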